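`[N-:8]=[N+:7]=[O:6].COC(OC)/[CH:2]=[CH:1]/C`

How high is the barrier of this step, when I keep meeting several different numbers for it?

Start with the ring of five atoms in which the bonds change, O6, N7, N8, C1 and C2; the step as drawn is `[N-:8]=[N+:7]=[O:6].COC(OC)/[CH:2]=[CH:1]/C>>COC(OC)[C@@H:2]1[O:6][N:7]=[N:8][C@H:1]1C`. The step drawn here, read from left to right, is a 1,3-dipolar cycloaddition of nitrous oxide to an alkene. O6 and N8 are the two ends of the nitrous oxide, joined through N7. C1 and C2 are the two alkene carbons: C2 carries the carbon with the two methoxy groups, and C1 carries the methyl group. Two bonds form, O6-C2 and N8-C1. C2-C1 drops to a single bond, and so does O6-N7.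

So two questions are open. How high is the saddle point on the way to this ring, and from which zero, in which kind of energy, do we quote it?

What follows is electronic energy at ωB97M-V/def2-TZVP on geometries from B3LYP-D3(BJ)/def2-SVP in the gas phase, with each barrier counted from the separated molecules, wherever nothing else is named. On that convention the step has a barrier that comes to 28.4 kcal/mol in electronic energy above the separated molecules at ωB97M-V/def2-TZVP//B3LYP-D3(BJ)/def2-SVP in the gas phase.

Now walk through the kinds of energy. Next comes a barrier that comes to 29.5 kcal/mol in electronic energy with zero-point energy above the separated molecules at ωB97M-V/def2-TZVP//B3LYP-D3(BJ)/def2-SVP in the gas phase. The enthalpy of activation is the difference in enthalpy between the transition state and the reactants. For this step the calculation has a barrier that comes to 28.7 kcal/mol in enthalpy above the separated molecules at ωB97M-V/def2-TZVP//B3LYP-D3(BJ)/def2-SVP in the gas phase. Free energy brings a barrier that comes to 40.5 kcal/mol in free energy (harmonic, 1 atm) above the separated molecules at ωB97M-V/def2-TZVP//B3LYP-D3(BJ)/def2-SVP in the gas phase. The treatment of the low modes brings a barrier that comes to 40.9 kcal/mol in free energy (low modes after Grimme, 1 atm) above the separated molecules at ωB97M-V/def2-TZVP//B3LYP-D3(BJ)/def2-SVP in the gas phase. The change of standard state brings a barrier that comes to 38.7 kcal/mol in free energy (harmonic, 1 M) above the separated molecules at ωB97M-V/def2-TZVP//B3LYP-D3(BJ)/def2-SVP in the gas phase. Both changes at once bring a barrier that comes to 39.1 kcal/mol in free energy (low modes after Grimme, 1 M) above the separated molecules at ωB97M-V/def2-TZVP//B3LYP-D3(BJ)/def2-SVP in the gas phase.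

Then ask where the count begins. The two molecules also form a complex on the way to the saddle point, and that complex is a second zero. Counted from there, the step has a barrier that comes to 32.5 kcal/mol in electronic energy above the complex of the two partners at ωB97M-V/def2-TZVP//B3LYP-D3(BJ)/def2-SVP in the gas phase. With the same zero, the step has a barrier that comes to 35.4 kcal/mol in free energy (harmonic, 1 M) above the complex of the two partners at ωB97M-V/def2-TZVP//B3LYP-D3(BJ)/def2-SVP in the gas phase. Counted from the complex of the two partners the barrier in electronic energy at B3LYP-D3(BJ)/def2-SVP in the gas phase is 5.6 kcal/mol higher than counted from the separated molecules. One caution: in a basis of this size each partner borrows the other's basis functions once the two are close, which lowers the complex and the transition state by a few kcal/mol against the separated molecules (basis-set superposition).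

Where does the step lead? The ring closure has a reaction energy of -9.2 kcal/mol in electronic energy between the minima at the two ends of the path at ωB97M-V/def2-TZVP//B3LYP-D3(BJ)/def2-SVP in the gas phase. The same path has a reaction energy of -3.0 kcal/mol in electronic energy between the minima at the two ends of the path at B3LYP-D3(BJ)/def2-SVP in the gas phase.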